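The forecaster could see the two drawn molecules, the product, the list of bonds that change, and the method that was to be used. It could see no energy, no distance and no charge from the calculation itself. The reaction reads `C/[CH:9]=[CH:1]\N.N=[C:6]=[O:2]>>[H]/N=[C:6]1/[O:2][CH:1](N)[CH:9]1C`, and partner A is `C/[CH:9]=[CH:1]\N`, which bears C1 and C9, and partner B is `N=[C:6]=[O:2]`, which bears O2 and C6. On the drawing, C9-C6 forms and C1-O2 forms, which gives a four-membered ring in the product. An amino group sits on C1, a methyl group on C9, and the imine nitrogen stays outside the ring.

The forecaster reasoned that the amino group on C1 would push electron density onto C9. It thought that C6 would be the electrophilic centre, since C6 lies between two heteroatoms. From this it expected the carbon-carbon contact to be a partly made bond at the saddle point, and it expected the carbon-oxygen contact to be considerably longer there. On the barrier, the forecaster argued that the two partners should react readily as nucleophile and electrophile. It also thought that addition across the carbon-oxygen double bond would be the less easy mode, that the methyl group would add some cost, and that a primary amino group would donate less than a dialkylamino group. Weighing these, it guessed a moderate barrier. With one bond partly made and the other only starting, the forecaster judged that the transition state would be central.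

Now to the optimised saddle point, where the reacting atoms form a ring of four atoms. The carbon-carbon contact comes out as C9-C6 at 1.70 Å at the transition state. The forecast of 2.05 Å for C9-C6 was 0.35 Å too long. For reference, the same pair of atoms ends as C9-C6 at 1.53 Å at the product end of the path. Across the ring, the calculation finds C1-O2 at 2.31 Å at the transition state. On this second distance, the forecast of 2.35 Å for C1-O2 was 0.04 Å too long, which counts as a hit.

How far have the bonds come by then? A word on terms: by bond order is meant the Wiberg bond order in the IAO basis, by charge the IAO charge, at B3LYP-D3(BJ)/def2-SVP. In the computed structure, C9-C6 stands at 72% of its change in bond order at the transition state, and C1-O2 stands at 13% of its change in bond order. Put on one scale, on average the two forming bonds stand at 42% of their change in bond order. As to where the saddle point lies on the path, the blind forecast that the transition state would be central holds: the transition state is central.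

Electrons have also moved between the molecules: partner A has given up 0.52 e of charge at the transition state.

What does it cost to get there? The convention for energies is this: barriers are counted from the complex of the two partners; unless something else is named they are given in electronic energy, in the gas phase, at ωB97M-V/def2-TZVP//B3LYP-D3(BJ)/def2-SVP. One way to split the climb is into bending each molecule and letting the bent pieces interact, and here the 15.4 kcal/mol of electronic energy to distort partner A, the 36.1 kcal/mol of electronic energy to distort partner B and the electronic interaction energy of -23.6 kcal/mol between them add up to the barrier of 27.9 kcal/mol in electronic energy above the separated molecules at B3LYP-D3(BJ)/def2-SVP in the gas phase. Between the two bending costs, the electronic distortion energy of partner B at B3LYP-D3(BJ)/def2-SVP in the gas phase, 36.1 kcal/mol, is larger than that of partner A, 15.4 kcal/mol. Across the whole step, the computation returns a reaction energy of 5.2 kcal/mol in electronic energy between the minima at the two ends of the path at ωB97M-V/def2-TZVP//B3LYP-D3(BJ)/def2-SVP in the gas phase. The climb itself comes out as a barrier of 35.9 kcal/mol in electronic energy above the complex of the two partners at ωB97M-V/def2-TZVP//B3LYP-D3(BJ)/def2-SVP in the gas phase. The blind forecast of 20.0 kcal/mol for the barrier in electronic energy above the complex of the two partners at ωB97M-V/def2-TZVP//B3LYP-D3(BJ)/def2-SVP in the gas phase was 15.9 kcal/mol too low.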